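`c1(O)c(cccc1)/C(C)=N/NC(c1c[n:5]ncc1)=O.C[CH2:8][Br:7]`

The bonds to be made and broken are N5-C8 and C8-Br7, in the reaction as drawn: `c1(O)c(cccc1)/C(C)=N/NC(c1c[n:5]ncc1)=O.C[CH2:8][Br:7]>>C(N/N=C(\C)c1c(O)cccc1)(=O)c1ccn[n+:5]([CH2:8]C)c1.[Br-:7]`. N5-C8 forms and C8-Br7 breaks. In the substrate N5 is a neutral ring atom next to a second ring nitrogen; in the product it carries the ethyl group and a formal positive charge, and Br7 stands apart as bromide with a formal negative charge. C8 is the methylene carbon of the bromoethane, and its partner changes from Br7 to N5 in the same step. In kind, the step is a displacement of halide from an alkyl halide by a pyridine-type nitrogen. One saddle point can have several numbers quoted as its barrier, all of them correct. How high is the barrier of this step? In which kind of energy is it given, and from which zero is it counted? For a number on this step, the scale is gas-phase electronic energy, from the separate molecules, if nothing else is said. Energies and coordinates come from OrbMol v2 (a neural network potential). The saddle point of this step has a barrier of 30.8 kcal/mol, in electronic energy, above the isolated molecules. Next comes free energy, with low modes treated after Grimme. In that treatment the entropy of each vibration lies between that of a harmonic oscillator and that of a free rotor, closer to the rotor the softer the vibration, while zero-point energy and enthalpy stay harmonic. The barrier from the separate molecules grows by 12.8 kcal/mol when free energy (Grimme's treatment of low modes, 1 atm and 298 K) replaces electronic energy. The same saddle point now carries a barrier of 43.6 kcal/mol, in free energy, above the separated molecules. From where is the barrier counted? The substrate and the bromoethane can be taken apart from each other, or as the pair they form on the reactant side, a minimum of its own. Counting from the complex of the two partners instead of the isolated molecules puts 3.3 kcal/mol on the electronic barrier. The saddle point thereby has a barrier of 34.1 kcal/mol, in electronic energy, above the complex of the two partners. Beside it stands a barrier of 36.2 kcal/mol, in free energy, above the complex of both partners. The barrier is that of a single initial conformer. The potential mimics ωB97M-V in def2-TZVPD.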